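The case begins with the substituents on the reacting atoms. In `C[C:2]1=[N+:6]([O-:9])CCC1`, C2 carries a methyl group and belongs to a five-membered ring. It is joined by a double bond to N6, which has a formal positive charge and bears O9 with a formal negative charge. In `C/[CH:5]=[CH:3]\[N+](=O)[O-]`, C5 carries a methyl group and C3 carries the nitro group. The product drawn is `C[C@@:2]12CCC[N:6]1[O:9][C@@H:3]([N+](=O)[O-])[C@H:5]2C`. Two bonds form, C2-C5 and O9-C3. C2-N6 drops to a single bond, and C5-C3 drops to a single bond.

The step drawn here, read from left to right, is a 1,3-dipolar cycloaddition of a nitrone to an alkene. The saddle point discussed here is the exo one, with nitro as the reference group, and its reacting atoms form a ring of five atoms.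

Two questions are open. How high is the barrier of this step, and what becomes of that number when the kind of energy or the starting point of the count is changed?

A convention is needed before any energy is quoted: unless something else is named, barriers are counted from the separated molecules and given in electronic energy, in the gas phase, at ωB97M-V/def2-TZVP//B3LYP-D3(BJ)/def2-SVP. On this basis the calculation finds a barrier that comes to 13.8 kcal/mol in electronic energy above the separated molecules at ωB97M-V/def2-TZVP//B3LYP-D3(BJ)/def2-SVP in the gas phase.

The kinds of energy can now be taken in turn. With zero-point energy included, the step has a barrier that comes to 15.8 kcal/mol in electronic energy with zero-point energy above the separated molecules at ωB97M-V/def2-TZVP//B3LYP-D3(BJ)/def2-SVP in the gas phase. The enthalpy entry is a barrier that comes to 14.9 kcal/mol in enthalpy above the separated molecules at ωB97M-V/def2-TZVP//B3LYP-D3(BJ)/def2-SVP in the gas phase.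

The quantity that enters a rate constant is the difference between the saddle point and the starting state at a given temperature and standard state, with the thermal motion of the molecules included.

For this step, the computed value is a barrier that comes to 30.4 kcal/mol in free energy (harmonic, 1 atm) above the separated molecules at ωB97M-V/def2-TZVP//B3LYP-D3(BJ)/def2-SVP in the gas phase. Treating the low modes separately yields a barrier that comes to 30.3 kcal/mol in free energy (low modes after Grimme, 1 atm) above the separated molecules at ωB97M-V/def2-TZVP//B3LYP-D3(BJ)/def2-SVP in the gas phase. The choice of standard state is a further option, and it yields a barrier that comes to 28.5 kcal/mol in free energy (harmonic, 1 M) above the separated molecules at ωB97M-V/def2-TZVP//B3LYP-D3(BJ)/def2-SVP in the gas phase. With both choices applied, the step has a barrier that comes to 28.4 kcal/mol in free energy (low modes after Grimme, 1 M) above the separated molecules at ωB97M-V/def2-TZVP//B3LYP-D3(BJ)/def2-SVP in the gas phase.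

From where is the barrier counted? The two partners also form a complex, and this minimum at the reactant end of the path is a starting point of its own. Counting from it, the calculation arrives at a barrier that comes to 19.5 kcal/mol in electronic energy above the complex of the two partners at ωB97M-V/def2-TZVP//B3LYP-D3(BJ)/def2-SVP in the gas phase. The free-energy counterpart is a barrier that comes to 24.1 kcal/mol in free energy (harmonic, 1 atm) above the complex of the two partners at ωB97M-V/def2-TZVP//B3LYP-D3(BJ)/def2-SVP in the gas phase.

How far apart do the two zeros lie? Counted from the complex of the two partners the barrier in electronic energy at B3LYP-D3(BJ)/def2-SVP in the gas phase is 8.6 kcal/mol higher than counted from the separated molecules. One caution: in a basis of this size each partner borrows the other's basis functions once the two are close, which lowers the complex and the transition state by a few kcal/mol against the separated molecules (basis-set superposition).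

The path then reaches the product. It ends with a -18.4 kcal/mol reaction energy in electronic energy between the minima at the two ends of the path at B3LYP-D3(BJ)/def2-SVP in the gas phase. The step has a -26.5 kcal/mol reaction energy in electronic energy between the minima at the two ends of the path at ωB97M-V/def2-TZVP//B3LYP-D3(BJ)/def2-SVP in the gas phase.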